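`O=[C:1]1[CH2:8]/[C:2](=C\c2ccoc2)[O:3]1`

The bonds that have to change join C1, C8, C2 and O3, the four atoms of the ring in `O=[C:1]1[CH2:8]/[C:2](=C\c2ccoc2)[O:3]1>>O=[C:1]=[CH2:8].C(c1ccoc1)=[C:2]=[O:3]`. The step drawn here, read from left to right, is a [2+2] cycloreversion of a 4-alkylidene beta-lactone to two ketenes.

The reactant is one neutral molecule built on that four-membered ring, which runs from C1 through C8, C2 and O3 and back to C1. C1 is a carbonyl carbon: it bears an exocyclic oxygen by a double bond and holds its two ring neighbours, C8 and O3, by single bonds. C8 is a methylene group and carries two hydrogens. C2 has three neighbours: C8 and O3 in the ring, and an exocyclic carbon to which it is double-bonded. That exocyclic carbon bears one hydrogen and a furan ring, attached through the furan carbon next but one to the furan oxygen. O3 is the ring oxygen and links C1 to C2.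

Two opposite bonds of the ring break, C8-C2 and C1-O3. The remaining two ring bonds stay in place and change in order: C8-C1 rises to a double bond, and O3-C2 rises to a double bond. No bond forms between atoms that are unbonded in the reactant. The four-membered ring is gone, and two neutral molecules stand on the right. In the parent ketene, C1 bears two double bonds, one to its carbonyl oxygen and one to C8, now a methylene end. In the furyl ketene, C2 bears two double bonds, one to O3 and one to the carbon that carries the furan ring and a hydrogen.

B3LYP-D3(BJ)/def2-SVP for energies, geometries and harmonic frequencies alike, an ideal gas at 298.15 K and 1 atm; in this class one molecule passes through the saddle point, and barriers count from the reactant at its lowest located minimum. The Gibbs free energy of activation is the electronic barrier plus the changes in zero-point energy and thermal enthalpy, plus the entropy term, which is minus the temperature times the change in entropy. In electronic energy 49.2 kcal/mol, in free energy 45.6 kcal/mol: this reaction's correction comes to -3.6 kcal/mol. By itself the entropy term is -0.9 kcal/mol: on one molecule's way to the saddle point, translation and nearly all rotation stay as they were. Over 55 counted reactions of the class: a median of -3.2 kcal/mol, -3.7 kcal/mol to -2.8 kcal/mol for four in five; here it lies inside that range. Among these reactions a correction of -3.2 kcal/mol brought the electronic barrier to the one in free energy, within a margin of 0.5 kcal/mol, in at least four cases in five. For this reaction the median correction gives 46.0 kcal/mol, the computed barrier 45.6 kcal/mol: a gap of 0.4 kcal/mol, inside the margin.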